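Student: What happens in `C[O:5][NH:7][CH2:3][NH:2]N>>C[O:5][CH2:3][NH:7][NH:2]N`, and how high is the barrier that a forecast from the structures alone would give it?

Tutor: Let me begin with somebody who saw only the drawings. The forecaster pictured two groups changing places on neighbouring atoms within a tight four-membered arrangement. It reasoned that each migrating atom would have to keep overlap with the atom it leaves and with the atom it approaches. The forecaster thought that such an exchange should be orbitally awkward and should cost a good deal of energy. The forecaster argued that replacing a weak nitrogen-oxygen bond by a strong carbon-oxygen bond should place the product below the reactant, and it reasoned that neighbouring lone pairs could soften the charge separation in the ring. The forecaster concluded that the four-centre geometry should nevertheless decide the barrier. On the look of the transition state, the forecaster reasoned that breaking two bonds while forming two others would keep it compact and roughly symmetric, so it guessed a central one. The forecaster expected both breaking bonds to be stretched, and it thought that the nitrogen-oxygen bond would be stretched to a smaller distance than the carbon-nitrogen bond.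

Now read the structures yourself. The reactant is `C[O:5][NH:7][CH2:3][NH:2]N` and the product is `C[O:5][CH2:3][NH:7][NH:2]N`. In the reactant, N7 carries the methoxy oxygen O5 and is bonded to the methylene carbon C3, and C3 in turn is bonded to N2, which carries the terminal amino group. In the product, O5 sits on C3 and N2 sits on N7. Four bonds change. N7-N2 forms and C3-O5 forms. C3-N2 breaks and N7-O5 breaks. The bond between C3 and N7 is drawn on both sides, and the four reacting atoms make a ring of four at the saddle point.

How does that ring look in the calculation? The saddle point has N7-N2 at 1.82 Å and C3-O5 at 2.04 Å and C3-N2 at 1.70 Å and N7-O5 at 2.15 Å at the transition state. Distances alone do not tell how much bonding there is, and a convention is needed for that: charges are IAO charges and bond orders are Wiberg bond orders in the IAO basis, at B3LYP-D3(BJ)/def2-SVP on the data set's geometries. For the two breaking bonds, the bond order of N7-O5 at the transition state, 0.27, is smaller than that of C3-N2, 0.60. For the two forming bonds, the bond order of N7-N2 at the transition state, 0.57, is larger than that of C3-O5, 0.26. Expressed as shares of each bond's own change, N7-O5 has made 77% of its change in bond order at the transition state, and C3-O5 has made 25% of its change in bond order. The other pair reads this way: N7-N2 has made 55% of its change in bond order, and C3-N2 has made 42% of its change in bond order. On the two bonds to O5: at the transition state, C3-O5 is less advanced than N7-O5. The oxygen in that picture carries a charge of -0.61 e on O5 at the transition state, next to a charge of 0.06 e on C3. As an average over the ring, the four forming and breaking bonds have made 50% of their change in bond order on average.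

Next come the energies, and you need to know what they mean: unless something else is named, an energy here is an electronic energy at B3LYP-D3/TZVP in the gas phase, and a barrier is counted from the reactant as the data set optimised it on its own. The saddle point and the energies, at B3LYP-D3/TZVP, come from the RGD1 data set, which assigned the saddle point to this reaction with a trained classifier and reports no path followed from it at a DFT level; ours, on the data set's geometries, are the bond orders and charges, at B3LYP-D3(BJ)/def2-SVP. For the forward direction the calculation gives a barrier in electronic energy at B3LYP-D3/TZVP in the gas phase (above the reactant as the data set optimised it on its own) that comes to 73.0 kcal/mol. For the balance between the two sides it gives a reaction energy in electronic energy at B3LYP-D3/TZVP in the gas phase (between the molecules of the two sides, each as the data set optimised it on its own) that comes to -13.4 kcal/mol. For the way back it gives an 86.4 kcal/mol reverse barrier in electronic energy at B3LYP-D3/TZVP in the gas phase (above the product as the data set optimised it on its own).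

That leaves the verdicts, item by item. On the barrier: the blind forecast of 47.0 kcal/mol for the barrier in electronic energy at B3LYP-D3/TZVP in the gas phase (above the reactant as the data set optimised it on its own) came out 26.0 kcal/mol too low. On the position of the transition state: the blind forecast that the transition state would be central holds: the transition state is central. On the breaking carbon-nitrogen bond: the blind forecast of 2.00 Å for C3-N2 at the transition state came out 0.30 Å too long. On the breaking nitrogen-oxygen bond: the forecast of 1.90 Å for N7-O5 came out 0.25 Å too short.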